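In `C[C:9]#[N+:6][O-:4].COC(=O)C1=CC(=O)[CH:8]=[CH:1]C1=O>>COC(=O)C1=CC(=O)[C@@H:8]2[C:9](C)=[N:6][O:4][C@@H:1]2C1=O`, a methyl group sits on C9 of acetonitrile oxide, and C9 is triple-bonded to N6, which carries a formal positive charge and is singly bonded to O4, which carries a formal negative charge. The other partner is a quinone: a six-membered carbon ring with two ketone carbonyl groups opposite each other and two carbon-carbon double bonds. C8 and C1 are the two ends of one of these double bonds; each bears one hydrogen and is bonded to a ring carbonyl carbon. The other double bond of the ring joins a hydrogen-bearing carbon to a carbon carrying a methyl ester group. That ester-bearing carbon is the ring neighbour of the carbonyl carbon on C1, so the ester group stands two ring bonds from C1, whereas the carbonyl carbon on C8 has the hydrogen-bearing carbon as its neighbour. In the reaction, the new bond C9-C8 forms at C8 and the new bond O4-C1 forms at C1; C8-C1 drops to a single bond and C9-N6 drops to a double bond. No bond breaks as drawn. The product holds a new five-membered ring of C1, C8, C9, N6 and O4, which shares C8 and C1 with the six-membered ring, and neither N6 nor O4 carries a formal charge.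

We have computed 35 reactions of this reaction's class ourselves and counted them into a card (a summary in numbers, counted over reactions of one class); as drawn, each of them is a 1,3-dipolar cycloaddition of a nitrile oxide to an alkene; they all pair a nitrile oxide with a 2-substituted 1,4-benzoquinone; each holds 14 to 18 non-hydrogen atoms in all. Electronic energies throughout, at ωB97M-V/def2-TZVP//B3LYP-D3(BJ)/def2-SVP in the gas phase; barriers are measured from the separated molecules. Half of the card's barriers lie under 8.8 kcal/mol, half over it; the middle eight tenths reach from 6.0 kcal/mol to 11.1 kcal/mol. Estimating each member by the median of all the others gives a mean absolute error of 1.9 kcal/mol, and 57% of the members come out within two kcal/mol. Made without this reaction, the estimate is 8.8 kcal/mol. This reaction's own calculation finds a barrier of 7.2 kcal/mol. Held against the range that eight in ten of the card's barriers fill, this barrier lies inside it. At 1.6 kcal/mol too high, the estimate's miss is about as large as the card's mean error of 1.9 kcal/mol. At the saddle point, for C9-C8 the card's middle eight tenths run from 2.09 Å to 2.20 Å, the card's estimate is 2.14 Å, the calculated length 2.15 Å; for O4-C1 the card's middle eight tenths run from 2.16 Å to 2.37 Å, the card's estimate is 2.26 Å, the calculated length 2.22 Å.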